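Take out a sheet and draw along with me. Let us begin with what the two paths share: the same two molecules, here with labels on the reacting atoms, `CC[C:2]#[N+:7][CH2-:3]` and `COC[CH:8]=[CH2:1]`. The molecule with the charges is a chain of three atoms, C2, N7 and C3. C2 carries the ethyl group and is triply bonded to N7, N7 bears a formal positive charge, and C3 is a methylene end with a formal negative charge. The other molecule has a double bond between C8 and C1. C8 carries the methoxymethyl group, and C1 is a methylene end with no substituent.

What has to happen? Each end of the chain, C2 and C3, must take hold of one end of the double bond. Two carbon-carbon bonds form, C2-N7 drops to a double bond, and C1-C8 drops to a single bond. Either way the product is a ring of five atoms that holds one nitrogen.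

Where, then, is the fork? It lies in which end meets which. C2 and C8 are the two substituted carbons, C3 and C1 the two unsubstituted ones.

On the substituted carbon at unsubstituted carbon path, C2-C1 forms and C3-C8 forms: `CC[C:2]#[N+:7][CH2-:3].COC[CH:8]=[CH2:1]>>CC[C:2]1=[N:7][CH2:3][C@@H:8](COC)[CH2:1]1`. Follow the ring of `CC[C:2]1=[N:7][CH2:3][C@@H:8](COC)[CH2:1]1` round and you meet C2, N7, C3, C8, C1 and then C2 again. C1 stands between the two substituted carbons.

On the substituted carbon at substituted carbon path, C2-C8 forms and C3-C1 forms: `CC[C:2]#[N+:7][CH2-:3].COC[CH:8]=[CH2:1]>>CC[C:2]1=[N:7][CH2:3][CH2:1][C@H:8]1COC`. Follow the ring of `CC[C:2]1=[N:7][CH2:3][CH2:1][C@H:8]1COC` round and you meet C2, N7, C3, C1, C8 and then C2 again. Here the two substituted carbons are neighbours.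

You now have two routes from one starting point, and three questions are open. How far has each new bond come at its transition state? Does one bond of a pair run out in front of its partner? How high is each barrier?

We take the bonds to begin with, and for those you need a convention: the bond orders are of Wiberg's kind, in the IAO basis, at B3LYP-D3(BJ)/def2-SVP. Start with the pair C2-C1 and C3-C8. The calculation finds that C2-C1 has made 25% of its change in bond order at the transition state of the substituted carbon at unsubstituted carbon path, and that C3-C8 has made 22% of its change in bond order. Is one of this pair out in front? C2-C1 and C3-C8 are about equally far along at the transition state of the substituted carbon at unsubstituted carbon path.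

Now swap the ends of the double bond and take the pair C2-C8 and C3-C1. Here C2-C8 has made 22% of its change in bond order at the transition state of the substituted carbon at substituted carbon path, and C3-C1 has made 24% of its change in bond order. Same question for this pair: is one out in front? C3-C1 and C2-C8 are about equally far along at the transition state of the substituted carbon at substituted carbon path. And where do these structures stand on the way from the molecules to the ring? The transition state is early in both paths.

Now for the heights, and again a convention comes in: barriers are counted from the separated molecules; unless something else is named they are given in electronic energy, in the gas phase, at ωB97M-V/def2-TZVP//B3LYP-D3(BJ)/def2-SVP. How do the two barriers stand to each other? From the substituted carbon at substituted carbon path to the substituted carbon at unsubstituted carbon path the barrier in electronic energy above the separated molecules at ωB97M-V/def2-TZVP//B3LYP-D3(BJ)/def2-SVP in the gas phase goes up by 1.1 kcal/mol, from 4.9 kcal/mol to 6.0 kcal/mol. Which path does that gap point to? The substituted carbon at substituted carbon path is favoured over the substituted carbon at unsubstituted carbon path, of the paths computed.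

Put the two transition states side by side next. How do they compare in their bond changes? The two paths are about the same in the mean share of their change in bond order that the two forming bonds have made and the synchronicity, all at the transition state. And the two rings at the end of the paths? The reaction energy in electronic energy between the separate, relaxed molecules of the two sides at ωB97M-V/def2-TZVP//B3LYP-D3(BJ)/def2-SVP in the gas phase on the substituted carbon at substituted carbon path, -79.1 kcal/mol, and that on the substituted carbon at unsubstituted carbon path, -79.4 kcal/mol, are about the same.

Two figures remain for you to set beside the gap. Next comes a barrier of 2.5 kcal/mol in electronic energy above the separated molecules at B3LYP-D3(BJ)/def2-SVP in the gas phase on the substituted carbon at unsubstituted carbon path. Then comes a barrier of 1.5 kcal/mol in electronic energy above the separated molecules at B3LYP-D3(BJ)/def2-SVP in the gas phase on the substituted carbon at substituted carbon path.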